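Start at the reactant end of the path, where every bond is still as drawn on the left of the arrow: `COC(=O)[C:2]#[N+:4][N-:3]C.CC/[CH:1]=[CH:9]/C>>CC[C@@H:1]1[C:2](C(=O)OC)=[N:4][N:3](C)[C@H:9]1C`. As drawn, from left to right, this step is a 1,3-dipolar cycloaddition of a nitrile imine to an alkene.

In the left-hand molecule, C2 carries the methyl ester group and is triple-bonded to N4. N4 is joined to N3, and N3 carries a methyl group. The drawing puts the formal positive charge on N4 and the formal negative charge on N3. The other molecule is an alkene: C1 carries an ethyl group, C9 carries a methyl group, and the two groups stand trans across the double bond C1-C9.

On the right of the arrow, C2-C1 and N3-C9 are the two new bonds. They close a five-membered ring that runs C1, C2, N4, N3, C9. C2 and N3 are the atoms of the left-hand molecule that take on new partners, and on the alkene these partners are C1 and C9. N4 takes on no new partner as drawn. C2-N4 stands as a double bond in the ring, and C1-C9 drops to a single bond. The ester group stays on C2, the ethyl group on C1, and the two methyl groups on N3 and C9.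

From the drawing alone, a chemist can say which atoms end up joined; the path itself takes a calculation. From here on, unless the sentence names something else, read every energy as electronic energy at B3LYP-D3(BJ)/def2-SVP in the gas phase and every barrier as measured from the complex of the two partners. In the same way, by bond order is meant the Wiberg bond order in the IAO basis, by charge the IAO charge.

Where does the transition state lie on the way across the arrow? The transition state is reached at 26% of the stretch of the path in which the bonds change.

How high is that point? The calculation gives a barrier of 11.1 kcal/mol at B3LYP-D3(BJ)/def2-SVP in the gas phase, in electronic energy, above the complex of the two partners. Beside it stands a barrier of 13.8 kcal/mol at ωB97M-V/def2-TZVP//B3LYP-D3(BJ)/def2-SVP in the gas phase, in electronic energy, above the complex of the two partners.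

Now look at the atom pairs C2 with C1 and N3 with C9: once 26% of the stretch of the path in which the bonds change lies behind, the electronic energy at B3LYP-D3(BJ)/def2-SVP in the gas phase has come to 11.1 kcal/mol above the complex of the two partners; C2-C1 measures 2.27 Å (bond order 0.24), N3-C9 measures 2.59 Å (0.15).

How early or late is that transition state, going by the forming bonds? The two forming bonds have made 20% of their change in bond order at the transition state, on average: by that measure (under 40% early, over 60% late) it is early; where it lies on the way, in per cent of the stretch, is another measure.

Do the two new bonds change together or one after the other? Along the path C2-C1 changes before N3-C9. Bond by bond, C2-C1 reaches half of its change at 41% of the stretch of the path in which the bonds change, and N3-C9 reaches half of its change at 57% of that stretch. Along the path the bonds change in one stage.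

The atoms to watch stay the same, C2 with C1 and N3 with C9. Now the same pairs again: once 97% of the stretch of the path in which the bonds change lies behind, the electronic energy at B3LYP-D3(BJ)/def2-SVP in the gas phase has come to 39.1 kcal/mol below the complex of the two partners; C2-C1 measures 1.54 Å (bond order 0.97), N3-C9 measures 1.69 Å (0.85).

The point at 97% of that stretch is not the path's end: its energy stands 19.9 kcal/mol above the minimum at the product end of the path. For the whole step, the calculation finds a -59.0 kcal/mol reaction energy at B3LYP-D3(BJ)/def2-SVP in the gas phase, in electronic energy, between the minima at the two ends of the path.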